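Notes for later, two reactions side by side. The 3-methoxyphenyl member: `COc1cccc([N+:5]([BH3-:4])=[C:9](C)C)c1>>COc1cccc([N:5]([BH2:4])[CH:9](C)C)c1`. The benzyl member: `C[C:9](C)=[N+:5](Cc1ccccc1)[BH3-:4]>>C[CH:9](C)[N:5](Cc1ccccc1)[BH2:4]`. As drawn, from left to right, either reaction is a hydride shift from boron to carbon in the Lewis adduct of a borane and an imine.

Same in both: B4 carries three hydrogens, one of them H4, and a formal negative charge. It is bonded to N5, which has a formal positive charge and a double bond to C9, and C9 carries two methyl groups. In both reactions H4-C9 forms, B4-H4 breaks, and C9-N5 drops to a single bond, all in the same step.

The one change is the third substituent on N5. In the 3-methoxyphenyl member, a ring carbon of the benzene ring is bonded directly to N5, and a methoxy group stands meta to that carbon. In the benzyl member, a methylene carbon stands between N5 and an unsubstituted phenyl ring. The changed group is therefore on N5 itself: one end of C9-N5 and the direct neighbour of both B4 and C9, the two atoms between which H4 changes hands. As drawn, N5 makes no bond to H4.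

Each product is neutral, with no formal charges. N5 carries B4, now with two hydrogens; an isopropyl group made up of C9, its two methyl groups and H4; and its original substituent.

For either member a barrier is the height above the reactant at its lowest located minimum; which barrier is the lower is said only for gaps over 1.0 kcal/mol; the geometries come from B3LYP-D3(BJ)/def2-SVP for both kinds of energy, the harmonic frequencies from the same level; the barriers are given at B3LYP-D3(BJ)/def2-SVP, in the gas phase, all of them; the zero-point-corrected energy is the electronic energy plus the zero-point energy of the harmonic vibrations. In electronic energy one finds a barrier of 25.7 kcal/mol for the 3-methoxyphenyl member and of 27.2 kcal/mol for the benzyl member: the 3-methoxyphenyl member has the lower barrier, by 1.5 kcal/mol. The 3-methoxyphenyl member comes to a barrier of 24.9 kcal/mol in the zero-point-corrected energy, the benzyl member to one of 26.1 kcal/mol; the gap is 1.2 kcal/mol, and the lower barrier is the 3-methoxyphenyl member's. From electronic energy to the zero-point-corrected energy the 3-methoxyphenyl member's barrier moves by -0.8 kcal/mol and the benzyl member's by -1.1 kcal/mol; taken as the benzyl member's barrier less the 3-methoxyphenyl member's, the gap is +1.5 kcal/mol in electronic energy and +1.2 kcal/mol in the zero-point-corrected energy, a move of 0.3 kcal/mol. Across 130 counted pairs of 95 reactions in this class, a gap moves by 0.2 kcal/mol in the median where a barrier moves by 1.4 kcal/mol (sizes alone), and by 0.4 kcal/mol or less in eight pairs of ten; of the 83 pairs whose gap is called in electronic energy, the order in the zero-point-corrected energy is the same in 80, the reverse in none and too close to call in 3; this pair is among those counted. When a further pair of the class is taken up, take the gap in electronic energy as the estimate of the gap in the zero-point-corrected energy, usually to within 0.4 kcal/mol; against a gap's 0.2 kcal/mol, a barrier's own median move is 1.4 kcal/mol: twice as much or more; these numbers are on the change of the kind of energy alone, not on how true the harmonic treatment is. For this pair the gap's move is 0.3 kcal/mol: within the 0.4 kcal/mol that covers eight cases of ten; and the order stands: the lower barrier is the 3-methoxyphenyl member's in electronic energy and in the zero-point-corrected energy.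

How often such an estimate holds was counted on some computed cases of the class; for further cases it may hold less often.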